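`CS[C@@H]1C[C@:9]2(C)[N:7]=[CH:3][C@H:8]1[N:6]=[N:2]2>>CS[C@@H]1C[C:9](C)=[N:7][CH:3]=[CH:8]1.[N:6]#[N:2]`

`C[C@@:9]12CC[C@@H:8]([CH:3]=[N:7]1)[N:6]=[N:2]2>>C[C:9]1=[N:7][CH:3]=[CH:8]CC1.[N:6]#[N:2]`

One class holds both reactions shown: taken from left to right as drawn, either one is a retro-Diels-Alder loss of dinitrogen from the bridged adduct of an azine and an alkene or allene.

A single change separates the two structures: the methylthio member bears a methylthio group on one ring carbon, and the hydrogen member bears a hydrogen atom there. On the left-hand side of each reaction stands one bicyclic molecule with three bridges of two atoms each. C9 and C8 are its bridgeheads; N2 and N6 make up one bridge, N7 and C3 another, and two saturated carbons the third. On the right-hand side stand two molecules: a six-membered ring with one nitrogen atom, and dinitrogen. In both members, C9-N2 and N6-C8 break. N2-N6 rises to a triple bond in the dinitrogen. In the ring, C9-N7 rises to a double bond, C8-C3 rises to a double bond, and C3-N7 drops to a single bond. The carbon that carries the changed group belongs to the saturated bridge and is bonded directly to C8; its other ring neighbour is a methylene carbon bonded to C9. The methylthio group therefore stands next to C8, an atom whose bonds change, and on neither C8 nor C9 itself. On the right-hand side, its carbon is again bonded to C8.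

Lower means more negative or less positive, and a lower member is named only where the two differ by more than 1.0 kcal/mol; the four reaction energies are electronic energies, computed for the gas phase; the structures of reactants and products were optimised once, at B3LYP-D3(BJ)/def2-SVP, and both levels use them; both reaction energies are defined alike: the difference between the separate, relaxed molecules of the two sides, with the left-hand side subtracted. At M06-2X/def2-TZVP the reaction energy of the methylthio member is -39.5 kcal/mol and that of the hydrogen member -36.3 kcal/mol; the methylthio member's reaction energy is the lower of the two, by 3.2 kcal/mol. Taken at ωB97M-V/def2-TZVP, the reaction energy is -36.8 kcal/mol in the methylthio member's case and -34.3 kcal/mol in the hydrogen member's, so that the methylthio member lies 2.5 kcal/mol lower. Run the hydrogen member's reaction forwards and the methylthio member's backwards, on paper: the energy of that exchange is the hydrogen member's reaction energy less the methylthio member's. Putting ωB97M-V/def2-TZVP in place of M06-2X/def2-TZVP shifts the methylthio member's reaction energy by +2.7 kcal/mol and the hydrogen member's by +2.0 kcal/mol; the difference reads +3.2 kcal/mol at M06-2X/def2-TZVP and +2.5 kcal/mol at ωB97M-V/def2-TZVP and so changes by 0.7 kcal/mol. The count for this class covers 416 pairs built from 385 reactions: a reaction energy shifts by 2.0 kcal/mol in the median, a difference by 0.2 kcal/mol (sizes only); eight in ten differences change by 0.3 kcal/mol at most; a lower member is named at M06-2X/def2-TZVP in 201 pairs; at ωB97M-V/def2-TZVP that member stays lower in 183, gives way in none, and the call is too close in 18; this pair is one of the pairs counted for the class. If a further pair from the class is to be judged, estimate the difference at ωB97M-V/def2-TZVP by the one at M06-2X/def2-TZVP; eight times out of ten the two lie within 0.3 kcal/mol; of the 201 ranked pairs the ranking survives in 183; single reaction energies are shifted at least twice as much, 2.0 kcal/mol against 0.2 kcal/mol in the median; the counts compare one setting with the other and give no verdict on either level. Carried over unchanged, this pair's difference would be off by 0.7 kcal/mol, outside the 0.3 kcal/mol allowed; the ranking is the same both times: the methylthio member lies lower at M06-2X/def2-TZVP and at ωB97M-V/def2-TZVP.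

How often such an estimate holds was counted on some computed cases of the class; for further cases it may hold less often.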